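`COC(=O)[C:5]1=[C:1](c2cc(F)cc(F)c2)[CH2:2][C:3](=[O:6])[CH2:9]1`

The reactant is a five-membered cyclic ketone with one double bond in the ring. The carbonyl carbon C3, double-bonded to O6, sits between the methylene carbons C2 and C9. C2 is joined to C1, which bears a difluorophenyl ring. C9 is joined to C5, which bears a methyl ester group, and C1 and C5 share the ring double bond. The step as drawn is `COC(=O)[C:5]1=[C:1](c2cc(F)cc(F)c2)[CH2:2][C:3](=[O:6])[CH2:9]1>>COC(=O)[C:5]([C:1](c1cc(F)cc(F)c1)=[CH2:2])=[CH2:9].[C-:3]#[O+:6]`. The step drawn here, read from left to right, is a cheletropic loss of carbon monoxide from a cyclic ketone to a diene. C2-C3 and C9-C3 break, so C3 leaves with O6 as carbon monoxide. C2-C1 and C5-C9 rise to double bonds, and C1-C5 drops to a single bond.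

The forecaster reasoned that both single bonds must be largely broken at the transition state. It expected the gain from the carbon-oxygen triple bond and the diene to come only late, so the transition state should lie late as well. The ester group and the difluorophenyl ring should conjugate with the forming diene and trim the barrier somewhat. Stretching C9-C3 would place radical or allylic character at C9 that could spread through C5 and C1 into the difluorophenyl ring. Stretching C2-C3 would deliver such character toward C5 with its ester group. The forecaster judged the aryl conjugation the more effective and expected C9-C3 to change before C2-C3. The path should pass through one transition state with no intermediate, in one continuous stage.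

Along the path, unless something else is named, an energy here is an electronic energy at B3LYP-D3(BJ)/def2-SVP in the gas phase, and a barrier is counted from the minimum at the reactant end of the path. Bond orders are Wiberg bond orders in the IAO basis. Begin with the bonds C2-C3 and C9-C3. 2% into the stretch of the path in which the bonds change, the electronic energy at B3LYP-D3(BJ)/def2-SVP in the gas phase stands at 17.1 kcal/mol above the minimum at the reactant end of the path; C2-C3 is 1.59 Å long (bond order 0.90), C9-C3 is 1.56 Å long (0.92).

Do C2-C3 and C9-C3 change together or one after the other? C2-C3 reaches half of its change at 45% of the stretch of the path in which the bonds change, and C9-C3 reaches half of its change at 50% of that stretch. The blind forecast that C9-C3 would change before C2-C3 along the path stays open: the calculation does not settle it. Now the shape of the path. The forecast that the path would run in one stage holds: along the path the bonds change in one stage.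

Where does the transition state lie? The transition state comes at 54% of the stretch of the path in which the bonds change. The blind forecast that the transition state would be late does not hold: judged by how far the bond changes have come at the transition state, 60% on average (under 40% early, over 60% late), the transition state is central; the per cent of the stretch says where it lies on the way, which is another measure.

How high is this point? The calculation gives a barrier of 54.8 kcal/mol in electronic energy above the minimum at the reactant end of the path at ωB97M-V/def2-TZVP//B3LYP-D3(BJ)/def2-SVP in the gas phase. The path itself carries a barrier of 53.8 kcal/mol in electronic energy above the minimum at the reactant end of the path at B3LYP-D3(BJ)/def2-SVP in the gas phase. The blind forecast of 46.0 kcal/mol for the barrier in electronic energy above the minimum at the reactant end of the path at B3LYP-D3(BJ)/def2-SVP in the gas phase was 7.8 kcal/mol too low.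

Return to C2-C3 and C9-C3. 77% into the stretch of the path in which the bonds change, the electronic energy at B3LYP-D3(BJ)/def2-SVP in the gas phase stands at 47.5 kcal/mol above the minimum at the reactant end of the path; C2-C3 is 2.44 Å long (bond order 0.14), C9-C3 is 2.36 Å long (0.16). At 77% of that stretch the path is not yet at its end: the energy there lies 19.2 kcal/mol above the minimum at the product end of the path. The step has a reaction energy in electronic energy between the minima at the two ends of the path at B3LYP-D3(BJ)/def2-SVP in the gas phase that comes to 28.3 kcal/mol. This step's reaction energy is better taken from ωB97M-V/def2-TZVP, which on the same geometries gives +23.2 kcal/mol.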